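`C[c:2]1oc(=O)[cH:9][cH:6][cH:3]1.OC[C:5]#[CH:4]>>C[C@@:2]12OC(=O)[C@@H:9]([CH:6]=[CH:3]1)[CH:4]=[C:5]2CO`

`O=c1o[c:2](-c2ccccc2)[cH:3][cH:6][cH:9]1.OC[C:5]#[CH:4]>>O=C1O[C@:2]2(c3ccccc3)[CH:3]=[CH:6][C@H:9]1[CH:4]=[C:5]2CO`

Taken from left to right as drawn, the one reaction is a Diels-Alder reaction of a 2-pyrone with an alkyne and so is the other.

The methyl member carries a methyl group on C2 of the pyrone and the phenyl member a phenyl group on that same carbon; that is the single change between the two drawings. On the left-hand side of each reaction stand two molecules: the pyrone and the alkyne, a three-carbon alcohol whose terminal carbon C4 bears a hydrogen and whose inner carbon C5 bears the hydroxymethyl group. The pyrone ring runs from C2 through the ring oxygen and the carbonyl carbon to C9, then on through C6 and C3 back to C2. On the right-hand side of each reaction stands one molecule, a bridged lactone built from six-membered rings. In both members two bonds form: C9-C4 and C2-C5. Neither drawing has a bond that breaks. C4-C5, a triple bond on the left, is a double bond on the right. C3-C2 drops to a single bond, as does C9-C6, and C6-C3 rises to a double bond. C2 and C9 are now the bridgeheads, linked by three bridges: the ring oxygen with the carbonyl carbon, C3 with C6, and C5 with C4. The changed group sits directly on C2, an atom that gains a bond. On the left, C2 is the pyrone carbon next to the ring oxygen; on the right, it is the bridgehead bonded to the ring oxygen, C3 and C5.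

Both reaction energies are defined alike: the difference between the separate, relaxed molecules of the two sides, with the left-hand side subtracted; reactants and products keep their gas-phase structures, and the solvent model is applied to these in a single-point calculation; which member has the lower, that is the more negative, reaction energy is said only for differences above 1.0 kcal/mol; the reaction energies compared are electronic ones, from the single level B3LYP-D3(BJ)/def2-SVP.

Taken in the gas phase, the reaction energy is -37.4 kcal/mol in the methyl member's case and -33.9 kcal/mol in the phenyl member's, so that the methyl member lies 3.5 kcal/mol lower.

The methyl member's reaction energy in a conductor-like polarizable continuum model of acetonitrile amounts to -34.8 kcal/mol, the phenyl member's to -31.4 kcal/mol, so that the methyl member lies 3.4 kcal/mol lower.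

The difference, the phenyl member's reaction energy less the methyl member's, is what a formal exchange would cost or give: the phenyl member's reaction forwards together with the methyl member's backwards.

As the medium changes, the methyl member's reaction energy shifts by +2.6 kcal/mol, the phenyl member's by +2.5 kcal/mol; with its sign, the difference is +3.5 kcal/mol before and +3.4 kcal/mol after the change, 0.1 kcal/mol apart.

Within the class (533 counted pairs from 315 reactions), signs aside, the median is 2.0 kcal/mol for a reaction energy's shift and 0.5 kcal/mol for a difference's change, and 0.9 kcal/mol bounds the change in eight pairs out of ten; for the 414 pairs that can be ranked in the gas phase, the ranking in the conductor-like model of acetonitrile is the same in 383, reversed in none and too close to call in 31; that count includes this pair.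

For one more pair from the class, the difference in the conductor-like model of acetonitrile can be put equal to the one in the gas phase, a rule that is off by 0.9 kcal/mol or less eight times out of ten; the lower member stays the lower in 383 of 414 pairs that can be ranked; single reaction energies are shifted at least twice as much, 2.0 kcal/mol against 0.5 kcal/mol in the median; agreement between the two settings is counted; the accuracy of the continuum model is a separate matter.

For this pair the rule is off by 0.1 kcal/mol, a miss within the 0.9 kcal/mol that covers eight pairs in ten; the methyl member stays the lower member, in the gas phase and in the conductor-like model of acetonitrile.

How often such an estimate holds was counted on some computed cases of the class; for further cases it may hold less often.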